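Problem as set: take the hydrogen shift `O=c1cc[nH][cH:4][n:8]1>>O=c1cc[nH+][c-:4][nH:8]1`. How high is the barrier above the reactant, and where does the transition state sit between the two sides? The convention for the answer is this. The data set of Grambow, Pattanaik and Green gives the saddle point and the energies at B97-D3/def2-mSVP: electronic energies in the gas phase, each side as the set optimised it. Ours, at B3LYP-D3(BJ)/def2-SVP on the set's geometries, are the bond orders (Wiberg, IAO basis), the IAO charges and any energy named at that level. The set checked that the motion of the imaginary mode fits the bonds that change, and it reports no path followed down from the saddle point.

Solution. Read the structures. In the reactant, H4 sits on C4, the ring carbon between the two ring nitrogens, and N8 carries no hydrogen. In the product, the former H4 sits on N8, C4 is drawn with a negative formal charge and the other ring nitrogen with a positive one. So C4-H4 breaks and N8-H4 forms, and the ring skeleton stays intact. C4 and N8 are direct neighbours, so the reacting atoms C4, N8 and H4 make a ring of three atoms at the saddle point.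

What to expect from that? The forecaster reasoned that the hydrogen has to bridge two adjacent ring atoms in an awkward three-centre arrangement. It reasoned that no second molecule is there to relay the hydrogen, so the barrier should be very costly. The forecaster pictured a nearly symmetric bridge, and it thought that both bonds to H4 would be stretched, with the one to nitrogen the shorter.

Now the geometry of the bridge. The calculation gives 1.26 Å for N8-H4 and 1.30 Å for C4-H4 at the transition state. On the forming bond: the forecast of 1.30 Å for N8-H4 came out 0.04 Å too long, which counts as a hit. On the breaking bond: the forecast of 1.38 Å for C4-H4 came out 0.08 Å too long, which counts as a hit.

How far have the bonds changed there? By bond order, the two forming and breaking bonds have made 48% of their change in bond order on average, and the saddle point is central.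

Now the energies. The calculation gives a barrier above the reactant that comes to 75.0 kcal/mol. On that height: the blind forecast of 65.0 kcal/mol for the barrier came out 10.0 kcal/mol too low. For the step as a whole the calculation gives a 20.3 kcal/mol reaction energy. For the way back it gives a reverse barrier of 54.7 kcal/mol above the product.

In short: a barrier of 75.0 kcal/mol above the reactant at B97-D3/def2-mSVP; a central transition state.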